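Student: When these two molecules close up into a ring, what happens along the way, and where does the top of the hill stand?

Let us begin at the reactant end, where nothing has changed yet and two separate molecules lie side by side. One is `CC(=O)[C:4]#[N+:9][O-:8]`. It carries an acetyl group on C4, C4 is drawn with a triple bond to N9, and N9 holds a formal positive charge next to the formally negative O8. The other is `C/[CH:2]=[CH:5]\CO`, an alkene in which C2 bears a methyl group and C5 bears a hydroxymethyl group. The product is `CC(=O)[C:4]1=[N:9][O:8][C@H:2](C)[C@@H:5]1CO`, a ring of five atoms as drawn, made of C4, N9, O8, C2 and C5.

Reading the two sides against each other tells us what must happen. C4-C5 forms. O8-C2 forms. C4-N9 drops to a double bond, and C5-C2 drops to a single bond. Two bonds form, and no bond is drawn as breaking. The reacting atoms make a ring of five at the transition state.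

That leaves the things the drawings cannot tell us. Where on the path does the transition state lie? How long are the two new bonds there? Do the changes come in one stage or in several? How high is the barrier?

To talk about how much of a bond exists we need a measure: bond orders are Wiberg bond orders in the IAO basis. We also need a convention for the energies: the level is B3LYP-D3(BJ)/def2-SVP in the gas phase and the energies are given in electronic energy, unless something else is named; a barrier is counted from the complex of the two partners.

Now walk forward from the reactant end and watch the two gaps, the one between C4 and C5 and the one between O8 and C2. The place to stop is the top of the energy curve, and the transition state lies at 25% of the stretch of the path in which the bonds change. For the atoms there, the calculation finds that at 25% of the stretch of the path in which the bonds change the electronic energy at B3LYP-D3(BJ)/def2-SVP in the gas phase is 10.6 kcal/mol above the complex of the two partners, with C4-C5 at 2.31 Å (bond order 0.25), O8-C2 at 2.50 Å (0.15). Judged by how far the bond changes have come, the transition state is early.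

You asked about the height, so here it is in full. The climb comes out as a barrier of 10.6 kcal/mol in electronic energy above the complex of the two partners at B3LYP-D3(BJ)/def2-SVP in the gas phase. On the same geometries a second method gives a barrier of 14.4 kcal/mol in electronic energy above the complex of the two partners at ωB97M-V/def2-TZVP//B3LYP-D3(BJ)/def2-SVP in the gas phase.

Next comes the question of how the changes are spread over the path. In the computed profile, along the path the bonds change in one stage. For each new bond we can also ask where its own midpoint falls. For the carbon-carbon contact, C4-C5 reaches half of its change at 43% of the stretch of the path in which the bonds change. For the oxygen-carbon contact, O8-C2 reaches half of its change at 57% of that stretch.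

What remains is the product end. Look again at the same two distances, now inside a ring that is all but closed, and at the energy beside them. Close to the end of the walk, at 97% of the stretch of the path in which the bonds change the electronic energy at B3LYP-D3(BJ)/def2-SVP in the gas phase is 37.0 kcal/mol below the complex of the two partners, with C4-C5 at 1.56 Å (bond order 0.96), O8-C2 at 1.68 Å (0.79).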